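Start with the groups at the reacting atoms. The sulfine `C[C:4](C)=[S+:6][O-:3]` has two methyl groups on its carbon, C4, which is double-bonded to S6; S6 carries a formal plus charge and O3, bonded to it, a formal minus charge. The alkyne `C[C:1]#[C:9]c1cccc([N+](=O)[O-])c1` has different groups at its two ends: C1 bears a methyl group, and C9 bears a phenyl ring with a nitro group meta to the triple bond. The product side is a single molecule, `C[C:4]1(C)[S:6][O:3][C:1](C)=[C:9]1c1cccc([N+](=O)[O-])c1`.

As drawn, from left to right, this step is a 1,3-dipolar cycloaddition of a sulfine (a thiocarbonyl oxide) to an alkyne.

Two bonds are new on the product side. C4-C9 forms between the sulfine carbon and the aryl-bearing end of the alkyne. O3-C1 forms between the sulfine oxygen and the methyl-bearing end. Of the two ways this alkyne can be oriented toward the sulfine, the drawing has the aryl-bearing carbon joined to the dimethyl carbon, which places those two groups on neighbouring atoms of the product ring. C4-S6 drops to a single bond. The triple bond is gone, and C9-C1 is a double bond on the product side. The formal charges on S6 and O3 are absent from the product as drawn. The new ring has five atoms: C4, S6, O3, C1 and C9.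

For both reaction energies the reactant side's energy is taken off the product side's: a difference between the separate, relaxed molecules of the two sides; the class is one in which two molecules become one; a single level serves throughout, B3LYP-D3(BJ)/def2-SVP in the gas phase, for geometries and harmonic frequencies too; 298.15 K, every species an ideal gas at 1 atm. This step has an electronic reaction energy of -56.2 kcal/mol; in free energy it stands at -37.6 kcal/mol: a correction of +18.6 kcal/mol. Two molecules end as one, so free motion has turned into vibration: the entropy term alone comes to +15.7 kcal/mol; zero-point energy and thermal enthalpy make up the other +2.9 kcal/mol of the correction. For the 22,021 computed steps of whatever class in which two molecules become one, the largest with 28 non-hydrogen atoms, the corrections centre on a median of +18.1 kcal/mol, with four in five between +16.1 kcal/mol and +19.7 kcal/mol; where no class is known, add 18.1 kcal/mol to the electronic reaction energy and keep a margin of 2.0 kcal/mol. The margin is too narrow for some kinds of joining, though, whose correction is only about 15 kcal/mol. Within the class, over 679 counted steps, the correction has its median at +17.8 kcal/mol; +16.3 kcal/mol to +19.2 kcal/mol holds four of five; this step's own correction lies inside that range. The reaction energy in free energy of a further step of this class is estimated by its electronic reaction energy plus 17.8 kcal/mol, the margin being 1.5 kcal/mol, that range's farthest reach from its median; both margins are on the correction between the two kinds of energy, neither on the level's own error. For this step the coarser estimate is -38.1 kcal/mol, the computed value -37.6 kcal/mol: 0.5 kcal/mol away, inside the coarser rule's margin of 2.0 kcal/mol. The class's rule yields -56.2 kcal/mol plus 17.8 kcal/mol, that is -38.4 kcal/mol, and leaves 0.8 kcal/mol to the computed -37.6 kcal/mol: inside the class's margin of 1.5 kcal/mol; here the coarser rule comes nearer. The def2-SVP basis is too small for the bonds of oxidised sulfur. This step's electronic reaction energy is better taken from ωB97M-V/def2-TZVP, which on the same geometries gives -47.0 kcal/mol.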